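I start at the reactant end of the path, with every bond as drawn: `c1ccc([N-:7][N+:9]#[CH:8])cc1.CN(C)[CH:5]=[CH2:1]>>CN(C)[C@@H:5]1[N:7](c2ccccc2)[N:9]=[CH:8][CH2:1]1`. I take the left side first. One molecule is `c1ccc([N-:7][N+:9]#[CH:8])cc1`. N7 bears a phenyl ring and carries the formal negative charge. N9 carries the formal positive charge. C8 carries one hydrogen and is joined to N9 by a triple bond. The other molecule is `CN(C)[CH:5]=[CH2:1]`. C5 bears a dimethylamino group. C1 is the methylene end, and C1-C5 is a double bond.

Now the right side. The product is `CN(C)[C@@H:5]1[N:7](c2ccccc2)[N:9]=[CH:8][CH2:1]1`. It holds a five-membered ring of C5, N7, N9, C8 and C1. C5 still bears the dimethylamino group, and N7 still bears the phenyl ring. C8 still carries one hydrogen, and C1 now carries two. N9 stays bonded to N7 on both sides.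

I read off what must change. C8-C1 forms. N7-C5 forms. C1-C5 drops to a single bond. C8-N9 is drawn triple on the left and double on the right. The step drawn here, read from left to right, is a 1,3-dipolar cycloaddition of a nitrile imine to an alkene. I commit to two bonds to watch: C8-C1 and N7-C5.

Now I need a scale for the energies. Unless something else is named, barriers are counted from the complex of the two partners and given in electronic energy, in the gas phase, at B3LYP-D3(BJ)/def2-SVP. By bond order is meant the Wiberg bond order in the IAO basis, by charge the IAO charge.

I turn to C8-C1 and N7-C5. Once 1% of the stretch of the path in which the bonds change lies behind, the electronic energy at B3LYP-D3(BJ)/def2-SVP in the gas phase has come to 6.4 kcal/mol above the complex of the two partners; C8-C1 measures 2.62 Å (bond order 0.09), N7-C5 measures 3.08 Å (0.03).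

Where does the transition state lie? The transition state lies at 11% of the stretch of the path in which the bonds change. How high is it? The climb comes out as a barrier of 7.6 kcal/mol in electronic energy above the complex of the two partners at B3LYP-D3(BJ)/def2-SVP in the gas phase. Beside it I set a barrier of 10.3 kcal/mol in electronic energy above the complex of the two partners at ωB97M-V/def2-TZVP//B3LYP-D3(BJ)/def2-SVP in the gas phase.

Which of the two new bonds has come further at the transition state? At the transition state, C8-C1 is further along than N7-C5.

Do C8-C1 and N7-C5 change together or one after the other? Along the path N7-C5 lags behind C8-C1. At which point of the stretch is each of them half changed? C8-C1 is half changed at 20% of the stretch of the path in which the bonds change, and N7-C5 is half changed at 73% of that stretch. The path has a single stage.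

I look once more at C8-C1 and N7-C5. Once 75% of the stretch of the path in which the bonds change lies behind, the electronic energy at B3LYP-D3(BJ)/def2-SVP in the gas phase has come to 22.5 kcal/mol below the complex of the two partners; C8-C1 measures 1.52 Å (bond order 0.97), N7-C5 measures 2.09 Å (0.47). The path goes on beyond the point at 75% of that stretch: the energy there is still 27.6 kcal/mol above the minimum at the product end of the path. For the step I write down a reaction energy that comes to -50.1 kcal/mol in electronic energy between the minima at the two ends of the path at B3LYP-D3(BJ)/def2-SVP in the gas phase.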